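`C[CH:5]1N[C:7](=O)[C:8](=O)[CH:1]1O`

Four carbon-carbon bonds are at stake in this rearrangement. C1-C7 and C5-C8 are the new bonds; C1-C5 and C7-C8 are the ones that break. The starting material is `C[CH:5]1N[C:7](=O)[C:8](=O)[CH:1]1O`, a five-membered lactam ring. Going round it from the nitrogen, one meets the amide carbonyl carbon C7, the ketone carbon C8, the carbinol carbon C1 with its hydroxyl group, and C5, which carries the methyl group and is joined back to the nitrogen. The product is `C[CH:5]1N[C:7](=O)[CH:1](O)[C:8]1=O`. The ring is again five-membered, the nitrogen is still held between C5 and C7, and the methyl group is still on C5. What differs is the seating of two neighbours: C1 now stands next to the amide carbon, and C8 now stands next to C5. The whole event reads `C[CH:5]1N[C:7](=O)[C:8](=O)[CH:1]1O>>C[CH:5]1N[C:7](=O)[CH:1](O)[C:8]1=O`.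

The drawing shows a plain swap of two adjacent ring carbons, and the four reacting atoms C1, C5, C7 and C8 make up a ring of four atoms at the transition state. That leaves several things open for anyone who wants to picture the event. How high is the barrier for such a swap? Where on the path does the top lie? Do the four bonds change side by side, or does one pair go and the other wait?

Two conventions are needed for what comes next. On the bookkeeping of bonds, by bond order is meant the Wiberg bond order in the IAO basis, by charge the IAO charge. On the energies, barriers are counted from the minimum at the reactant end of the path; unless something else is named they are given in electronic energy, in the gas phase, at B3LYP-D3(BJ)/def2-SVP.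

Start at the reactant end and look at the four distances among the reacting carbons, with an eye on the two old ring bonds and on the gap from C5 across to the ketone carbon. 1% into the stretch of the path in which the bonds change, the electronic energy at B3LYP-D3(BJ)/def2-SVP in the gas phase stands at 24.7 kcal/mol above the minimum at the reactant end of the path; C1-C7 is 2.41 Å long (bond order 0.01), C5-C8 is 2.16 Å long (0.06), C1-C5 is 1.72 Å long (0.83), C7-C8 is 1.56 Å long (0.86).

As for the position of the top, the transition state comes at 49% of the stretch of the path in which the bonds change. The climb to it comes out as a barrier of 72.4 kcal/mol in electronic energy above the minimum at the reactant end of the path at B3LYP-D3(BJ)/def2-SVP in the gas phase. A single-point energy on the same geometry yields a barrier of 74.0 kcal/mol in electronic energy above the minimum at the reactant end of the path at ωB97M-V/def2-TZVP//B3LYP-D3(BJ)/def2-SVP in the gas phase.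

Now the question of sequence. The carbinol carbon has to let go of one neighbour and pick up another, and the ketone carbon has to do the same, so there are two handovers to follow. For the carbinol carbon, along the path C1-C5 changes before C1-C7. For the ketone carbon, along the path C7-C8 lags behind C5-C8.

What remains is the product end of the path. The things to check there are the contact between the carbinol carbon and the amide carbon, the distance between the two carbonyl carbons, and the energy still held by the molecule. 98% into the stretch of the path in which the bonds change, the electronic energy at B3LYP-D3(BJ)/def2-SVP in the gas phase stands at 28.3 kcal/mol above the minimum at the reactant end of the path; C1-C7 is 1.76 Å long (bond order 0.75), C5-C8 is 1.55 Å long (0.92), C1-C5 is 2.45 Å long (0.01), C7-C8 is 2.14 Å long (0.06).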